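The bonds to be made and broken are read from the atom labels of the reaction `CC(C)C[c:5]1[n:6][n:8][n:3](-c2ccccc2)[n:1]1>>CC(C)C[C:5]#[N+:1][N-:3]c1ccccc1.[N:6]#[N:8]`. As drawn, from left to right, this step is a loss of dinitrogen from a 2,5-disubstituted tetrazole to a nitrile imine. The reactant `CC(C)C[c:5]1[n:6][n:8][n:3](-c2ccccc2)[n:1]1` holds a five-membered ring of one carbon and four nitrogens, with the atoms C5, N6, N8, N3 and N1 in ring order. N1 stands between C5 and N3, N8 between N3 and N6, and N6 between N8 and C5. C5 carries an isobutyl group through its methylene carbon, and N3 carries a phenyl group; N1, N6 and N8 carry nothing beyond their ring bonds. The isobutyl group and the phenyl group keep all their own bonds in this step. Two ring bonds break: C5-N6, which separates N6 from the carbon, and N3-N8, which separates N8 from the nitrogen that bears the phenyl group. These two bonds flank the pair N6 and N8, and their loss divides the ring into two fragments, one of two atoms and one of three. One reactant molecule thus gives two product molecules. N6 and N8 form dinitrogen `[N:6]#[N:8]`, in which N8-N6 is a triple bond. The three-atom fragment is the open chain `CC(C)C[C:5]#[N+:1][N-:3]c1ccccc1`, in which the five-membered ring is gone and C5-N1 is a triple bond. In this chain C5 bears the isobutyl group, N1 bears a formal positive charge, and N3 bears the phenyl group and a formal negative charge, and the two formal charges cancel. On geometries from B3LYP-D3(BJ)/def2-SVP throughout: electronic energies in the gas phase, with barriers from the reactant at its lowest located minimum. 38.6 kcal/mol at B3LYP/def2-SVP, 38.5 kcal/mol at B3LYP-D3(BJ)/def2-SVP: this step's barrier moves by -0.1 kcal/mol between the two. In its class, 125 steps computed alike, the same change comes to 0.0 kcal/mol in the median and to between -0.5 kcal/mol and +0.2 kcal/mol in eight of ten: this step lies inside that span. Between B3LYP/def2-SVP and B3LYP-D3(BJ)/def2-SVP the class's median move is small, 0.0 kcal/mol: on a next step of this class computed alike it is the allowance that counts: 0.5 kcal/mol around the barrier at B3LYP/def2-SVP with the median added, as in eight of ten or more of these steps. For this step the sum is 38.6 kcal/mol and the barrier at B3LYP-D3(BJ)/def2-SVP 38.5 kcal/mol: 0.1 kcal/mol apart, within the allowance.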